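The groups at the reacting atoms can be read straight from the drawing: `CCC(C)=[C:5]=[O:9].CO[C:7](C)=[C:8]=O>>CC/C(C)=[C:5]1\[O:9][C:8](=O)[C@@:7]1(C)OC`. The step drawn here, read from left to right, is a [2+2] cycloaddition of two ketenes to a 4-alkylidene beta-lactone (the diketene type).

Which atoms of the two molecules react? The ketene `CCC(C)=[C:5]=[O:9]` carries an ethyl and a methyl group on its substituted carbon, and that carbon is doubly bonded to C5, the central carbon of the ketene; O9 is the oxygen on C5. The ketene `CO[C:7](C)=[C:8]=O` carries a methoxy and a methyl group directly on C7, its substituted carbon, and C8 is its central carbon.

What stands on the product side? The two molecules have become one, `CC/C(C)=C1\OC(=O)[C@@]1(C)OC`, which contains a single four-membered ring, a lactone.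

Which bonds change between the labelled atoms? C7-C5 forms, a new carbon-carbon bond between the two molecules. C8-O9 forms too, and it links the central carbon of one ketene to the oxygen of the other. C7-C8 drops to a single bond. C5-O9 drops to a single bond.

What sits at these atoms in the product? C7 is a stereocentre bearing the methoxy and methyl groups, drawn as one configuration. C5 is an alkene carbon, and the drawing places the ethyl group on the same side of that double bond as O9.

Energies, geometries and harmonic frequencies alike come from B3LYP-D3(BJ)/def2-SVP, gas phase; for both reaction energies the reactant side's energy is taken off the product side's: a difference between the separate, relaxed molecules of the two sides; in this class two molecules become one; free energies are for ideal gases at 298.15 K, each species at 1 atm.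

The correction of this step is +17.9 kcal/mol: its reaction energy is -43.2 kcal/mol in electronic energy and -25.3 kcal/mol in free energy.

Two molecules end as one, so free motion has turned into vibration: the entropy term alone comes to +15.1 kcal/mol; beside the entropy term stands +2.8 kcal/mol of zero-point energy and thermal enthalpy.

Over 22,021 computed steps of every class in which two molecules become one (up to 28 non-hydrogen atoms), the corrections centre on a median of +18.1 kcal/mol, with four in five between +16.1 kcal/mol and +19.7 kcal/mol; where no class is known, add 18.1 kcal/mol to the electronic reaction energy and keep a margin of 2.0 kcal/mol. That margin comes from the classes counted, most of them cycloadditions, and does not hold for every class: many steps that join two molecules add only about 15 kcal/mol.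

Within the class, over 134 counted steps, the correction has its median at +17.4 kcal/mol; +16.9 kcal/mol to +18.1 kcal/mol holds four of five; this step lies inside that range.

The class's rule gives a further step's reaction energy in free energy as its electronic reaction energy plus 17.4 kcal/mol, give or take 0.7 kcal/mol (how far that range reaches from its median); neither margin says how accurate a reaction energy is at this level: each measures the spread of the correction.

Here the rule by the count of molecules yields -25.1 kcal/mol and the calculation -25.3 kcal/mol: a gap of 0.2 kcal/mol, inside that rule's margin of 2.0 kcal/mol.

Worked with the class's median, -43.2 kcal/mol plus 17.4 kcal/mol comes to -25.8 kcal/mol, 0.5 kcal/mol from the computed -25.3 kcal/mol, inside the class's margin of 0.7 kcal/mol; of the two the rule by the count of molecules lands nearer.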